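Two bonds change in `COC(=O)c1ccc(-c2ccc[c:6]([N+:7]#[C-:2])c2)cc1>>COC(=O)c1ccc(-c2ccc[c:6]([C:2]#[N:7])c2)cc1`: C6-C2 forms and C6-N7 breaks. I read the left side first. The ring carbon C6 holds N7, and N7 holds the terminal carbon C2 by a triple bond, with a formal plus on N7 and a formal minus on C2. On the right side, C6 holds C2, and C2 holds N7 by a triple bond, with neither atom carrying a formal charge. The second ring and the ester group stand unchanged in both drawings. So the ring trades N7 for C2. The step drawn here, read from left to right, is a rearrangement of an isocyanide to a nitrile.

Now my questions. How high is the saddle point? From which minimum do I count it? How far does the number move with the level? And with the medium? I settle the convention now. What follows is electronic energy at ωB97M-V/def2-TZVP on geometries from B3LYP-D3(BJ)/def2-SVP in the gas phase wherever nothing else is named, with each barrier counted from the reactant at its lowest located minimum. For this step the calculation finds a barrier in electronic energy above the reactant at its lowest located minimum at ωB97M-V/def2-TZVP//B3LYP-D3(BJ)/def2-SVP in the gas phase that comes to 37.2 kcal/mol.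

Now the starting point. One molecule goes in, so I have a single reactant and nothing to separate. The path also has a minimum of its own at the reactant end. I take that one next. I write down a barrier in electronic energy above the minimum at the reactant end of the path at ωB97M-V/def2-TZVP//B3LYP-D3(BJ)/def2-SVP in the gas phase that comes to 37.2 kcal/mol.

Next, the level. I leave the geometries alone. Side by side, with the saddle point and the minima on both sides kept as optimised at B3LYP-D3(BJ)/def2-SVP, the barrier in electronic energy above the reactant at its lowest located minimum in the gas phase comes to 42.2 kcal/mol at B3LYP-D3(BJ)/def2-SVP, 38.8 kcal/mol at B3LYP/6-31G(d), 37.4 kcal/mol at M06-2X/6-311+G(d,p), 38.1 kcal/mol at M06-2X/def2-TZVP and 37.2 kcal/mol at ωB97M-V/def2-TZVP. I want each shift on its own, one at a time. For the first comparison, set against B3LYP-D3(BJ)/def2-SVP, B3LYP/6-31G(d)//B3LYP-D3(BJ)/def2-SVP lowers the barrier, counted from the reactant at its lowest located minimum, by 3.4 kcal/mol, both in electronic energy in the gas phase. For the second, set against B3LYP-D3(BJ)/def2-SVP, M06-2X/6-311+G(d,p)//B3LYP-D3(BJ)/def2-SVP lowers the barrier, counted from the reactant at its lowest located minimum, by 4.8 kcal/mol, both in electronic energy in the gas phase. For the third, set against B3LYP-D3(BJ)/def2-SVP, M06-2X/def2-TZVP//B3LYP-D3(BJ)/def2-SVP lowers the barrier, counted from the reactant at its lowest located minimum, by 4.1 kcal/mol, both in electronic energy in the gas phase.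

The medium comes last. I have two solvents, each with two continuum models, and I take one solvent at a time. For the first solvent, going from the gas phase to a conductor-like polarizable continuum model of acetonitrile at B3LYP-D3(BJ)/def2-SVP, in electronic energy, moves the barrier, counted from the reactant at its lowest located minimum, by 0.2 kcal/mol, which counts as about the same. With its second model, going from the gas phase to the SMD (solvation model based on density) continuum model of acetonitrile at B3LYP-D3(BJ)/def2-SVP, in electronic energy, moves the barrier, counted from the reactant at its lowest located minimum, by 0.6 kcal/mol, which counts as about the same. For the other solvent, going from the gas phase to a conductor-like polarizable continuum model of toluene at B3LYP-D3(BJ)/def2-SVP, in electronic energy, moves the barrier, counted from the reactant at its lowest located minimum, by 0.1 kcal/mol, which counts as about the same. With its second model, going from the gas phase to the SMD (solvation model based on density) continuum model of toluene at B3LYP-D3(BJ)/def2-SVP, in electronic energy, moves the barrier, counted from the reactant at its lowest located minimum, by 0.3 kcal/mol, which counts as about the same.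

Where does the step lead? The end point is `COC(=O)c1ccc(-c2ccc[c:6]([C:2]#[N:7])c2)cc1`, with C2 bonded to both C6 and N7. The calculation gives a reaction energy of -19.6 kcal/mol in electronic energy between the minima at the two ends of the path at ωB97M-V/def2-TZVP//B3LYP-D3(BJ)/def2-SVP in the gas phase. Beside it stands a reaction energy of -19.2 kcal/mol in electronic energy between the minima at the two ends of the path at B3LYP-D3(BJ)/def2-SVP in the gas phase.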